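`COC(=O)C[N:4]=[N+:8]=[N-:6].CO[C:7](C)=[CH2:5]>>COC(=O)C[N:4]1[N:8]=[N:6][C@@:7](C)(OC)[CH2:5]1`

N4-C5 and N6-C7 have to be made, and no bond has to be broken outright: N4 of the azide bonds to C5 of the alkene, the terminal nitrogen N6 bonds to C7, and in the same step N4-N8 drops to a single bond and C5-C7 drops to a single bond. The azide is methyl azidoacetate, a small ester with the three nitrogens N4, N8 and N6 in a row on its methylene group. N4 is the nitrogen joined to that methylene, which sits directly on the ester carbonyl carbon; N8 is drawn with a plus charge and N6 with a minus charge. The alkene is the methyl enol ether of acetone. Its C5 is a bare methylene end with two hydrogens, and its C7 carries a methyl group and a methoxy group, with the oxygen directly on C7. The product holds a new ring of five atoms: N4, N8, N6, C7 and C5. C7 now bears N6, C5, the methyl group and the methoxy group and is a stereocentre, C5 is a ring methylene between N4 and C7, and the drawn charges are gone.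

We have computed 35 reactions of this reaction's class ourselves and counted them into a card (a summary in numbers, counted over reactions of one class); as drawn, each of them is a 1,3-dipolar cycloaddition of an azide to an alkene; these reactions all pair an azide with 1,1-dicyanoethene or a 1,1-disubstituted alkene; for each the path counted is the one that bonds the substituted carbon of the alkene to the terminal nitrogen of the azide. Energies are electronic energies at ωB97M-V/def2-TZVP//B3LYP-D3(BJ)/def2-SVP in the gas phase; a barrier counts from the separated molecules. 17.1 kcal/mol is the card's median barrier, and 15.1 kcal/mol to 22.0 kcal/mol holds eight of ten of its barriers. The card checks itself: one member is left out and estimated by the median of the rest, and so each in turn; the mean miss is 2.6 kcal/mol, and for 51% of the members the estimate comes within two kcal/mol. Made without this reaction, the estimate is 16.9 kcal/mol. This reaction's own calculation finds a barrier of 25.0 kcal/mol. Against the card's middle eight tenths this barrier lies over the span's upper end. The estimate came out 8.1 kcal/mol too low, a miss larger than the card's mean error of 2.6 kcal/mol. At the saddle point, N4-C5 spans 1.92 Å to 2.16 Å over the card's middle eight tenths, is estimated at 2.04 Å and calculated at 2.12 Å; N6-C7 spans 2.17 Å to 2.38 Å over the card's middle eight tenths, is estimated at 2.27 Å and calculated at 2.16 Å. Which of the two forming bonds is the longer, the estimate has right: N6-C7.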